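In `Cl[C:6]#[N+:7][O-:1].c1coc([C:5]#[N:9])n1>>Cl[c:6]1[n:7][o:1][c:5](-c2ncco2)[n:9]1`, a chlorine atom sits on C6, the carbon end of the nitrile oxide, and C6 is triple-bonded to the positively charged N7, which carries the negatively charged O1. The second molecule is an oxazole bearing a cyano group: C5 is triple-bonded to N9, and C5 is attached to the ring carbon that stands between the oxygen and the nitrogen of the oxazole. The three atoms C6, N7 and O1 of the one molecule meet the two atoms C5 and N9 of the other. Two bonds form: C6-N9 joins the chlorine-bearing carbon to the cyano nitrogen, and O1-C5 joins the oxygen of the nitrile oxide to the cyano carbon. The product holds a new aromatic ring of five atoms, running C6, N7, O1, C5, N9, in which the triple bonds of both reactants have become ring bonds; C6 bears the chlorine, C5 bears the oxazole ring, and the formal charges on N7 and O1 are gone.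

We have computed 33 reactions of this reaction's class ourselves and counted them into a card (the numbers of one class's reactions, counted together); as drawn, each of them is a 1,3-dipolar cycloaddition of a nitrile oxide to a nitrile; without exception they pair a nitrile oxide with a nitrile whose cyano group stands on a saturated carbon or an aromatic ring, a cyanoformate ester, a carbamoyl cyanide, a sulfonyl cyanide, or an N,N-disubstituted cyanamide; each holds 8 to 11 non-hydrogen atoms in all. The level is ωB97M-V/def2-TZVP//B3LYP-D3(BJ)/def2-SVP in the gas phase, the energies are electronic, and a barrier counts from the separated molecules. The barriers on the card centre on a median of 10.7 kcal/mol and, for eight of ten, stay between 8.6 kcal/mol and 14.1 kcal/mol. As an estimate for a member left out, the median of the others has a mean absolute error of 1.8 kcal/mol; for 61% of the members it lies within two kcal/mol. This reaction's own estimate, made without it, is 10.7 kcal/mol. The calculation on this reaction itself puts the barrier at 10.7 kcal/mol. Of the card's barriers eight in ten fill a range, and this one lies inside it. Estimate and calculation agree to the tenth, where the card's mean error is 1.8 kcal/mol. At the saddle point, C6-N9: between 1.97 Å and 2.09 Å in eight of ten of the card's reactions, 2.03 Å by the card's estimate, 2.07 Å in the calculation; O1-C5: between 2.19 Å and 2.51 Å in eight of ten of the card's reactions, 2.29 Å by the card's estimate, 2.27 Å in the calculation.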